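Where does the hydroxyl proton sit at the transition state: on the alcohol oxygen, on the acetate, or shared between the two?

Let us put the reaction on the board: `[C@H]1(C=CC(=O)[C@H](O1)[C@@H]1CCCC=C1C)C[OH:4].c1cc(N(C)C)cc[n+:6]1[C:7](C)=O.[O-:1][C:3](C)=O>>[C@H]1([C@H]2O[C@@H](C=CC2=O)C[O:4][C:7](=O)C)C(C)=CCCC1.C[C:3](=O)[OH:1].[n:6]1ccc(cc1)N(C)C`

The step is an acyl transfer from an acyl pyridinium ion to an alcohol, with a carboxylate taking the proton.

We have three partners on the left. In the substrate, O4 belongs to a hydroxyl group on a methylene carbon, and that carbon is attached to a six-membered ring holding one oxygen, a ketone and a carbon-carbon double bond. In the acetyl dimethylaminopyridinium, C7 is the carbonyl carbon of the acetyl group, bonded to the ring nitrogen N6, which bears the formal positive charge. The ring carbon opposite N6 carries the dimethylamino group. In the acetate, O1 bears the formal negative charge and is bonded to C3.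

Which bonds must change? O4-C7 forms and H4-O1 forms, while C7-N6 breaks and O4-H4 breaks.

We need reference lengths on the board. For the bonds that break, the calculation returns C7-N6 measuring 1.48 Å at the start of the path and O4-H4 measuring 1.02 Å in the path's first minimum. For the bonds that form, we have an O4-C7 separation of 1.37 Å at the product end and H4-O1 measuring 0.98 Å at the product end of the path.

Now the questions for the saddle point. How close is O4 to C7? How much has C7-N6 stretched? Where is H4?

The optimised structure of the transition state has O4-C7 at 2.03 Å and H4-O1 at 1.20 Å and C7-N6 at 1.52 Å and O4-H4 at 1.20 Å at the saddle.

Do the bond orders tell the same story? One convention for what comes next: bond orders are Wiberg values, from GFN2-xTB. For the two new bonds we read an O4-C7 bond order of 0.26 in the transition structure and an H4-O1 bond order of 0.44. The other two bonds show a C7-N6 bond order of 0.84 and an O4-H4 bond order of 0.39. On the acetate itself, we find a C3-O1 bond order of 1.32.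

Now we turn to the energies. Both geometries and energies were computed with a neural network potential named OrbMol v2. The potential was built to copy ωB97M-V/def2-TZVPD. A small network taught on like steps at the potential's target DFT level adjusted the electronic energies and left the geometries unchanged. For the energies, the zero is the reactant-side minimum, in gas-phase electronic energy; at the reactant end the molecules form a single complex.

How high does the barrier lie? The calculation arrives at a 3.4 kcal/mol barrier. The start is one located arrangement of the partners, in one conformer, which need not be the lowest.

And where does the step finish? Our last computed number is a -13.8 kcal/mol reaction energy from start to end of the path, with the products together as one complex. Zero-point energy is not part of the electronic energies, while a hydrogen moves in this step. At the end of this path the pyridine has left the carbon; a shallow tetrahedral adduct on the way is not ruled out at the reference level.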